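`CC(C)[C:6]1=[CH:3][C:9](=[O:10])[C:8](=[O:1])[O:7]1>>CC(C)[C:6]([CH:3]=[C:9]=[O:10])=[O:7].[C-:8]#[O+:1]`

`FC(F)[C:6]1=[CH:3][C:9](=[O:10])[C:8](=[O:1])[O:7]1>>FC(F)[C:6]([CH:3]=[C:9]=[O:10])=[O:7].[C-:8]#[O+:1]`

Read from left to right, both reactions drawn here are of one class: each is a loss of carbon monoxide from a furan-2,3-dione to an alpha-oxoketene.

In both the isopropyl member and the difluoromethyl member, the reactant has the same five-membered ring: C6, C3, C9, C8 and O7. C3-C6 is the ring's carbon-carbon double bond. C9 carries O10 as a ketone, and C8 carries O1 as the carbonyl of a lactone, with the ring oxygen O7 joining C8 to C6. Note that C8 sits between O7 and C9. Two bonds break, O7-C8 and C8-C9, and no new bond forms, so C8 leaves the ring with O1 attached and the ring opens to a chain. C8-O1 is drawn double in the reactant and triple in carbon monoxide. In the chain, O7-C6 rises to a double bond, C3-C6 drops to a single bond, and C9-C3 rises to a double bond. The one change is the group on C6: isopropyl in the isopropyl member, difluoromethyl in the difluoromethyl member. C6 loses no bond as drawn, but it is bonded directly to O7, which loses C8. The products are carbon monoxide and an alpha-oxoketene, where C6 is now a ketone carbon still carrying its group, and C3 links it to the ketene carbon C9.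

Gaps of 1.0 kcal/mol or less are left uncalled; the barriers are given in electronic energy, all of them at B3LYP-D3(BJ)/def2-SVP; one set of geometries, from the gas phase, serves both media; both members' barriers are counted from the reactant at its lowest located minimum. In the gas phase, the isopropyl member has a barrier of 28.4 kcal/mol and the difluoromethyl member one of 23.9 kcal/mol; between the two lies a gap of 4.5 kcal/mol, the difluoromethyl member being the lower. For the isopropyl member the barrier in a conductor-like polarizable continuum model of acetonitrile is 31.6 kcal/mol, for the difluoromethyl member it is 26.8 kcal/mol; the difluoromethyl member's is the lower by 4.8 kcal/mol. The change from the gas phase to the conductor-like model of acetonitrile moves the isopropyl member's barrier by +3.2 kcal/mol and the difluoromethyl member's by +2.9 kcal/mol: the gap (the difluoromethyl member's barrier less the isopropyl member's) goes from -4.5 kcal/mol to -4.8 kcal/mol and so moves by 0.3 kcal/mol. Taking the counted pairs of the class together, 345 pairs of 238 reactions, a single barrier moves by a median of 3.0 kcal/mol, the gap of a pair by a median of 0.4 kcal/mol, signs left aside; eight of ten gaps stay within 0.9 kcal/mol; where the gap is called in the gas phase, in 196 pairs, the order holds in the conductor-like model of acetonitrile in 183, turns in none and is too close to call in 13; this pair is one of those counted. For a further pair of this class, the gap in the gas phase carries over to the conductor-like model of acetonitrile as it is, within 0.9 kcal/mol in eight cases of ten; a single barrier is another matter: its median move, 3.0 kcal/mol, is at least twice the gap's, 0.4 kcal/mol; how true the continuum model is lies outside these numbers. This pair's gap moves by 0.3 kcal/mol, within the allowance of 0.9 kcal/mol; and the order stands: the lower barrier is the difluoromethyl member's in the gas phase and in the conductor-like model of acetonitrile.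

How often such an estimate holds was counted on some computed cases of the class; for further cases it may hold less often.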